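`[H]/[N:7]=[C:2](\C)[C:4](=O)[O:9]N`

C2 carries a methyl group and a double bond to N7, and N7 carries one hydrogen. Next to C2 stands the carbonyl carbon C4, whose single-bonded oxygen O9 bears an amino group. The step as drawn is `[H]/[N:7]=[C:2](\C)[C:4](=O)[O:9]N>>C[C:2]1([O:9]N)[NH:7][C:4]1=O`. What changes in this step is this: a carbon-nitrogen bond forms, a carbon-oxygen bond forms, a carbon-oxygen bond breaks and a carbon-nitrogen double bond becomes a single bond; the class of this step holds steps that start from one molecule, taken from a public data set and computed anew, that share one pattern of such changes with it. The sorting looks at the changing bonds and at which of them share an atom, at nothing beyond in the molecule; the members hold up to 9 non-hydrogen atoms.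

What does C4 exchange? The C4-O9 bond breaks and the C4-N7 bond forms, so the carbonyl carbon now has nitrogen where it had the oxygen O9.

Where does O9 end up? The C2-O9 bond forms, and O9 brings its amino group to C2. The C2-N7 double bond drops to a single bond.

What shape do the reacting atoms take on the way? At the saddle point they form a ring of four atoms.

What is new in the product? It holds a three-membered ring of C2, N7 and C4. Beside its two ring bonds, C2 now bears the methyl group and O9 with its amino group; N7 is a ring nitrogen with its one hydrogen, and C4 is a ring carbonyl carbon.

Gas phase, electronic energies, barriers from the minimum at the reactant end of the path; the geometries come from B3LYP-D3(BJ)/def2-SVP. This step's barrier is 81.9 kcal/mol at M06-2X/def2-TZVP and 81.5 kcal/mol at ωB97M-V/def2-TZVP: it moves by -0.4 kcal/mol. For that change the class's median is -2.6 kcal/mol over 74 steps computed alike; eight of ten lie between -3.7 kcal/mol and -1.8 kcal/mol; this step lies over the upper end of that span. An estimate for a next step of the class computed alike: its barrier at M06-2X/def2-TZVP and the class's median on top, 1.1 kcal/mol either way, for the barrier at ωB97M-V/def2-TZVP; eight of ten or more of the counted steps bear that out. Taken as it is, this step's barrier at M06-2X/def2-TZVP misses the one at ωB97M-V/def2-TZVP by 0.4 kcal/mol; with the median added the sum reads 79.3 kcal/mol and misses by 2.2 kcal/mol: outside the allowance; on this step the median added makes the miss larger, not smaller. This step is itself among the 74 steps counted.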